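Student: When `C/[CH:3]=[C:7](O)/[C:4](N)=[N:6]/C` closes to the four-membered ring `CC1C(O)=C(N)N1C`, what actually happens along the way, and how high is the climb?

Tutor: Begin with the bonds that have to be made and broken, and call them by their atom labels. One bond is new: C3-N6 forms. Nothing breaks outright. The other three changes are shifts of bond order along the chain that links the two ends. C7-C3 drops to a single bond. C4-C7 rises to a double bond. C4-N6 drops to a single bond. You can follow the labels in `C/[N:6]=[C:4](N)/[C:7](O)=[CH:3]/C>>C[N:6]1[C:4](N)=[C:7](O)[CH:3]1C`.

Now look at what sits where. N6 carries a methyl group and is doubly bonded to C4 in the reactant. C4 also bears the amino group. C7 bears the hydroxyl group and is doubly bonded to C3, and C3 carries a hydrogen and a methyl group. N6, C4, C7 and C3 make a chain of four atoms, so joining its two ends gives a ring of four atoms, and the reacting atoms at the transition state form that same ring.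

That leaves several things open. How close are C3 and N6 at different places on the way? Where on the path does the transition state lie? Do the four changes run in one go or in separate phases? How high is the barrier?

Two conventions are needed, each said once. For the bonding, charges are IAO charges and bond orders are Wiberg bond orders in the IAO basis. For the energies, what follows is electronic energy at B3LYP-D3(BJ)/def2-SVP in the gas phase wherever nothing else is named, with each barrier counted from the minimum at the reactant end of the path.

Let us walk from the reactant end. The thing to watch is the gap between the two chain ends, C3 and N6, along with the bond order the calculation assigns to that contact. On the reactant side of the summit, at 27% of the stretch of the path in which the bonds change the electronic energy at B3LYP-D3(BJ)/def2-SVP in the gas phase is 43.7 kcal/mol above the minimum at the reactant end of the path, with C3-N6 at 2.31 Å (bond order 0.19).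

Where is the new bond midway through its change? The calculation gives that C3-N6 reaches half of its change at 55% of the stretch of the path in which the bonds change. And where is the top? Here the transition state lies at 60% of that stretch. As a verdict on its position, judged by how far the bond changes have come, the transition state is central.

Next, look beyond the summit, again at the same pair of atoms and at the energy that goes with them. There, at 77% of the stretch of the path in which the bonds change the electronic energy at B3LYP-D3(BJ)/def2-SVP in the gas phase is 49.6 kcal/mol above the minimum at the reactant end of the path, with C3-N6 at 1.82 Å (bond order 0.76).

What about the phasing of the four changes? On this the calculation finds that along the path the bonds change in one stage.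

That brings us to your second question, the height of the climb. For the path we have just walked, the calculation gives a 53.0 kcal/mol barrier in electronic energy above the minimum at the reactant end of the path at B3LYP-D3(BJ)/def2-SVP in the gas phase. Energies recomputed on the same geometries give a 52.7 kcal/mol barrier in electronic energy above the minimum at the reactant end of the path at ωB97M-V/def2-TZVP//B3LYP-D3(BJ)/def2-SVP in the gas phase.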